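What could the forecaster see? It had the structures, the bonds that change, the level and the medium, and it saw none of the calculation's numbers. You get the same view. Here is the step as drawn, with labels on the reacting atoms: `c1c(c(c(cc1)F)C#Cc1c[n:7]c2c(cc[nH]2)c1)F.[CH3:5][Br:4]>>c1c2cc(c[n+:7](c2[nH]c1)[CH3:5])C#Cc1c(F)cccc1F.[Br-:4]`. As drawn, the step is a halide displacement at carbon by a pyridine-type nitrogen.

Read the drawing with care. N7 is the ring nitrogen that carries no hydrogen, and C5 is the carbon of the bromomethane. N7-C5 forms and C5-Br4 breaks. On the left stand two neutral molecules; on the right stand a cation with its formal positive charge on N7 and a bromide anion.

What would somebody reason from that alone? The forecaster reasoned that two neutral molecules must separate charge in this step, and that this should cost energy. It reasoned that the fused pyrrole ring should make N7 a better nucleophile than plain pyridine. The forecaster judged that the arylethynyl group should withdraw a little but help through its polarisability. It thought the pyrrole hydrogen next to N7 might give the departing bromide weak electrostatic support. The forecaster argued that attraction between the partners at the saddle point should also bring the barrier down.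

And the geometry? The forecaster expected C5-Br4 to be stretched beyond its normal length as the bromide departs. It expected N7-C5 to be substantially formed and to stay longer than a finished bond.

Now to the calculation. Both geometries and energies were taken from a neural network potential, OrbMol v2. The measure is gas-phase electronic energy, from the isolated molecules, where nothing else is named.

How high is the climb? The calculation arrives at a 29.3 kcal/mol barrier. The blind guess of 19.0 kcal/mol for the barrier was 10.3 kcal/mol too low. The path was followed from a single starting conformer.

Next, look inside the transition state. The charges and the Wiberg bond orders were computed with GFN2-xTB. Here you read N7-C5 with a bond order of 0.39 at the transition state and C5-Br4 with a bond order of 0.54.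

What about the lengths? Take the bond that breaks, where you have C5-Br4 of length 1.94 Å at the start of the path and C5-Br4 at 2.48 Å at the saddle point. The guess of 2.47 Å for C5-Br4 turned out 0.01 Å too short.

And the bond that forms? The optimised structures give N7-C5 measuring 1.47 Å at the product end and N7-C5 at 1.91 Å at the saddle. The guess of 1.97 Å for N7-C5 ended up 0.06 Å too long. The potential imitates ωB97M-V in def2-TZVPD.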